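`O=[C:1]=[C:7](Cl)Cl.CN(C)C(=O)[C:8]#[CH:2]`

Two bonds have to be made in this case, C7-C8 and C1-C2, and as drawn no bond has to be broken outright. Here is the reaction you are working with: `O=[C:1]=[C:7](Cl)Cl.CN(C)C(=O)[C:8]#[CH:2]>>CN(C)C(=O)[C:8]1=[CH:2][C:1](=O)[C:7]1(Cl)Cl`. The step drawn here, read from left to right, is a [2+2] cycloaddition of a ketene with an alkyne to a cyclobutenone.

Now read the structures with me. In `O=[C:1]=[C:7](Cl)Cl`, C1 carries the oxygen by a double bond and is doubly bonded to C7 as well, and C7 carries the two chlorines. In `[CH:2]#[C:8]C(=O)N(C)C`, C8 and C2 are joined by the triple bond; C8 carries the dimethylamide group and C2 carries the hydrogen. The new bond C1-C2 ties the carbon bearing the oxygen to the carbon bearing the hydrogen. The new bond C7-C8 ties the carbon with the two chlorines to the carbon with the dimethylamide group. The ring in `CN(C)C(=O)[C:8]1=[CH:2][C:1](=O)[C:7]1(Cl)Cl` has four members. Its atoms are C1, C2, C8 and C7, with the oxygen still on C1 and both chlorines still on C7. C7-C1 drops to a single bond. C2-C8 is a triple bond on the left of the arrow and a double bond in the ring.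

To follow the path you need two conventions. For the energies, unless the sentence names something else, read every energy as electronic energy at B3LYP-D3(BJ)/def2-SVP in the gas phase and every barrier as measured from the complex of the two partners. For the bonds, the bond orders are of Wiberg's kind, in the IAO basis.

Now walk along the path from the reactant end. Keep your eye on C7 and C8, and on C1 and C2. Once 2% of the stretch of the path in which the bonds change lies behind, the electronic energy at B3LYP-D3(BJ)/def2-SVP in the gas phase has come to 12.9 kcal/mol above the complex of the two partners; C7-C8 measures 3.01 Å (bond order 0.01), C1-C2 measures 2.36 Å (0.11).

Where does the transition state lie? 16% of the stretch of the path in which the bonds change lies before the transition state. How high is it? The calculation finds a 17.9 kcal/mol barrier at B3LYP-D3(BJ)/def2-SVP in the gas phase, in electronic energy, above the complex of the two partners. Right beside it stands a 21.5 kcal/mol barrier at ωB97M-V/def2-TZVP//B3LYP-D3(BJ)/def2-SVP in the gas phase, in electronic energy, above the complex of the two partners. And is this transition state early or late? Early or late is judged here by the bond orders: on average the two forming bonds have come 25% of their way at the transition state (early under 40%, late over 60%), which makes it early; the place on the way, in per cent of the stretch, is a second measure.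

Do the two new bonds change together or one after the other? Along the path C7-C8 lags behind C1-C2. At what point of the stretch does each of them reach the middle of its change? C1-C2 reaches half of its change at 19% of the stretch of the path in which the bonds change, and C7-C8 reaches half of its change at 72% of that stretch. As for the shape of the profile, the path runs in two stages through a single transition state, with no minimum between them.

Now look at C7-C8 and C1-C2 once more. Once 50% of the stretch of the path in which the bonds change lies behind, the electronic energy at B3LYP-D3(BJ)/def2-SVP in the gas phase has come to 13.3 kcal/mol above the complex of the two partners; C7-C8 measures 2.60 Å (bond order 0.29), C1-C2 measures 1.55 Å (0.84).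

The point at 50% of that stretch is not the path's end: its energy stands 61.8 kcal/mol above the minimum at the product end of the path. Over the whole path the calculation gives a -48.5 kcal/mol reaction energy at B3LYP-D3(BJ)/def2-SVP in the gas phase, in electronic energy, between the minima at the two ends of the path.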